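Two groups stand at the ends of the reactant in `C(C[CH:7]=[O:4])C1C[CH2:5]1>>C1C[C@@H:7]([OH:4])[C@H:5]2C[C@@H]12`: an aldehyde group, with C7 as its carbon and O4 as its oxygen, and a cyclopropane ring, joined to the aldehyde carbon through a chain of two methylene groups. By its class are meant the steps of two public data sets, computed anew, that share its pattern of bonds formed, broken and changed in order between the same elements. C7 carries one hydrogen, the double bond to O4 and one methylene group of the chain. O4 is bonded to C7 alone. The other end of the chain is bonded to the methine carbon of the three-membered ring. C5 is a ring methylene carbon next to that methine carbon; it bears H5 and a second hydrogen, and its two carbon neighbours are the methine carbon and the remaining ring methylene carbon. C7 and C5 are linked in the reactant through three carbon atoms: the two chain methylene carbons and the methine carbon. The molecule holds no heteroatom besides O4 and carries no formal charge. In this step the C5-H5 bond breaks and H5 passes to O4, where the O4-H5 bond forms. In the same step the C7-C5 bond forms, and O4-C7 drops to a single bond. At the saddle point the reacting atoms form a ring of four atoms. The product, `[OH:4][C@@H:7]1CC[C@@H]2C[C@@H:5]21`, holds a new five-membered carbocycle, closed by C7-C5. This ring shares a bond with the three-membered ring, which stays intact. C7 now bears a hydroxyl group and one hydrogen, and C5 bears one hydrogen and three carbon neighbours. The product is drawn with three defined stereocentres.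

Barriers from the minimum at the reactant end of the path, in electronic energy, in the gas phase, on geometries optimised at B3LYP-D3(BJ)/def2-SVP. From M06-2X/def2-TZVP to ωB97M-V/def2-TZVP this step's barrier goes from 70.7 kcal/mol to 71.0 kcal/mol: by +0.3 kcal/mol. Of its class 95 steps are computed alike: for them that move has a median of -0.4 kcal/mol, and eight of ten lie between -1.8 kcal/mol and +0.6 kcal/mol: this step lies inside that span. The class's median move, -0.4 kcal/mol, is small: what counts on a next step of this class computed alike is the allowance: the barrier at M06-2X/def2-TZVP with the median added came within 1.4 kcal/mol of the barrier at ωB97M-V/def2-TZVP in eight of ten or more of these steps. On this step itself 70.7 kcal/mol with the median added gives 70.3 kcal/mol, 0.7 kcal/mol from the 71.0 kcal/mol at ωB97M-V/def2-TZVP: within that allowance; taken as it is, the barrier at M06-2X/def2-TZVP misses that at ωB97M-V/def2-TZVP by 0.3 kcal/mol; this step is one of the 95 steps counted.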